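`C1CC1[C:9]#[N+:1][O-:2].c1coc([CH:6]=[S:3])n1`

Question: what happens to the barrier and to the transition state when the cyclopropyl group on C9 is exchanged for a cyano group?

The ring of atoms in which the bonds change runs C9, N1, O2, C6, S3 and back to C9, five atoms in all, as `C1CC1[C:9]#[N+:1][O-:2].c1coc([CH:6]=[S:3])n1>>c1coc([C@@H:6]2[O:2][N:1]=[C:9](C3CC3)[S:3]2)n1` shows for the cyclopropyl member. Two bonds form, C9-S3 and O2-C6, while C9-N1 drops from a triple to a double bond and S3-C6 drops to a single bond. The cyano member has the same ring, drawn in `N#C[C:9]#[N+:1][O-:2].c1coc([CH:6]=[S:3])n1>>N#C[C:9]1=[N:1][O:2][C@H:6](c2ncco2)[S:3]1`. The changed group sits directly on C9, one end of the new bond C9-S3: `[O-:2][N+:1]#[C:9]C1CC1` carries the cyclopropyl group there, `N#C[C:9]#[N+:1][O-:2]` the cyano group. The other molecule, `[S:3]=[CH:6]c1ncco1`, is identical in both members and supplies S3 and C6. Neither O2 nor C6 carries the group.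

What does this change do to the barrier? And which of the two new bonds does it touch at the transition state, C9-S3 on the changed atom or O2-C6 away from it?

For the energies, the level is ωB97M-V/def2-TZVP//B3LYP-D3(BJ)/def2-SVP in the gas phase, the energies are given in electronic energy and a barrier is counted from the separated molecules, unless something else is named. In the calculation, going from the cyclopropyl member to the cyano member raises the barrier in electronic energy above the separated molecules at ωB97M-V/def2-TZVP//B3LYP-D3(BJ)/def2-SVP in the gas phase by 5.2 kcal/mol, from 1.2 kcal/mol to 6.4 kcal/mol.

To follow each bond at the transition state, one convention is needed as well: bond orders are Wiberg bond orders in the IAO basis, at B3LYP-D3(BJ)/def2-SVP. Seen along the path, the transition state is early in both members. Start with C9-S3, the bond on the changed atom. The two members are about the same in the C9-S3 distance, the share of its change in bond order that C9-S3 has made and the share of its change in bond order that O2-C6 has made, all at the transition state. The optimised structures carry the actual distances: the cyclopropyl member has 2.36 Å for C9-S3 and 2.37 Å for O2-C6 at the transition state of the cyclopropyl member, and the cyano member has 2.36 Å for C9-S3 and 2.55 Å for O2-C6 at the transition state of the cyano member. Inside the cyano member, which of the two bonds has come further? At the transition state of the cyano member, C9-S3 is further along than O2-C6.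

Now O2-C6, the bond away from the changed atom. O2-C6 at the transition state of the cyano member, 2.55 Å, is longer than that bond at the transition state of the cyclopropyl member, 2.37 Å.

Where does each step end, once the ring has closed? The reaction energy in electronic energy between the separate, relaxed molecules of the two sides at ωB97M-V/def2-TZVP//B3LYP-D3(BJ)/def2-SVP in the gas phase for the cyclopropyl member, -44.5 kcal/mol, and that for the cyano member, -44.3 kcal/mol, are about the same.

Which distance at the transition state goes along with the barrier in this pair?

In this pair the lower barrier in electronic energy above the separated molecules at ωB97M-V/def2-TZVP//B3LYP-D3(BJ)/def2-SVP in the gas phase goes with the shorter O2-C6 distance at the transition state.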